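`CO/[CH:5]=[CH:6]/[CH2:2][SiH2:8]C>>CO[C@H:5]([CH:6]=[CH2:2])[SiH2:8]C`

`C[SiH2:8][CH2:2]/[CH:6]=[CH:5]/c1ccc(F)cc1>>C[SiH2:8][C@H:5](c1ccc(F)cc1)[CH:6]=[CH2:2]`

One class holds both reactions shown: taken from left to right as drawn, either one is a 1,3-silyl shift of an allylsilane.

A single group separates the two reactions: the methoxy member has a methoxy group on C5 where the 4-fluorophenyl member has a 4-fluorophenyl group. On the left-hand side of each stands an open-chain alkene: C5 is double-bonded to C6, C6 is joined to the methylene carbon C2, and C2 bears the methylsilyl group through Si8. On the right-hand side stands the isomer in which Si8 is bonded to C5, while C6 and C2 make up a terminal vinyl group. C5 is there a stereocentre carrying a hydrogen, Si8, C6 and the varied group. The right-hand side has the Si8-C5 bond, absent on the left, and the Si8-C2 bond is lost. C2-C6 rises to a double bond, and C6-C5 drops to a single bond. The varied group is bonded directly to C5 on both sides, on an atom whose bonds change: through oxygen in the methoxy member, and through a ring carbon in the 4-fluorophenyl member, whose fluorine stands on the ring position opposite that carbon.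

Neither the kind of energy nor the medium changes: each number is an electronic reaction energy in the gas phase; a reaction energy is, for both members, the difference between the reactant and the product, each at its lowest located minimum, left-hand side subtracted from right-hand side; structures are not part of the comparison: reactants and products are those optimised at B3LYP-D3(BJ)/def2-SVP for both levels; lower means further towards the negative; at 1.0 kcal/mol or less apart, two reaction energies are too close to call.

The reaction energies at B3LYP-D3(BJ)/def2-SVP are 8.8 kcal/mol (the methoxy member) and 6.2 kcal/mol (the 4-fluorophenyl member), so that the 4-fluorophenyl member lies 2.6 kcal/mol lower.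

The methoxy member's reaction energy at ωB97M-V/def2-TZVP amounts to 8.0 kcal/mol, the 4-fluorophenyl member's to 4.2 kcal/mol: the 4-fluorophenyl member is lower in reaction energy by 3.8 kcal/mol.

Subtracting the methoxy member's reaction energy from the 4-fluorophenyl member's gives the energy of a formal exchange: the 4-fluorophenyl member's reaction forwards, the methoxy member's backwards.

The shifts from B3LYP-D3(BJ)/def2-SVP to ωB97M-V/def2-TZVP are -0.8 kcal/mol (the methoxy member) and -2.0 kcal/mol (the 4-fluorophenyl member); with its sign, the difference is -2.6 kcal/mol before and -3.8 kcal/mol after the change, 1.2 kcal/mol apart.

From 186 reactions of this class 245 pairs were formed and counted: 0.6 kcal/mol is the median size of a difference's change, 0.8 kcal/mol that of a reaction energy's shift; in eight pairs out of ten the change is 1.6 kcal/mol or less; of 137 pairs with a lower member at B3LYP-D3(BJ)/def2-SVP, that member is still the lower at ωB97M-V/def2-TZVP in 94, the other one in none, and the call is too close in 43; this pair was itself counted.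

If the pair is a new one of this class, the difference at B3LYP-D3(BJ)/def2-SVP is kept as the estimate at ωB97M-V/def2-TZVP, with 1.6 kcal/mol either way covering eight cases out of ten; of the 137 ranked pairs the ranking survives in 94; the 0.6 kcal/mol of a difference compares with 0.8 kcal/mol for a reaction energy on its own: larger, though not double; the 1.6 kcal/mol reflects how the differences scatter, not how accurate either level is.

For this pair the rule is off by 1.2 kcal/mol, a miss within the 1.6 kcal/mol that covers eight pairs in ten; and the 4-fluorophenyl member keeps the lower reaction energy from B3LYP-D3(BJ)/def2-SVP to ωB97M-V/def2-TZVP.

How often such an estimate holds was counted on some computed cases of the class; for further cases it may hold less often.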